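Student: How do I judge how high the barrier is when a cyclobutanol opens to an aldehyde by handing its own hydroxyl hydrogen to a ring carbon?

Tutor: Let me set it as a problem. The reaction is `C[C@@H:8]1[C@H](O)C[C@@H:6]1[OH:2]>>C[CH2:8][C@H](O)C[CH:6]=[O:2]`. How high is the barrier above the reactant, and where between the two sides does the transition state lie?

Bond orders (Wiberg, IAO basis) and IAO charges are ours, at B3LYP-D3(BJ)/def2-SVP on the geometries of the data set of Grambow, Pattanaik and Green, as is any energy named at that level. The saddle point and the energies at ωB97X-D3/def2-TZVP are that set's own: enthalpies in the gas phase, each side as the set optimised it. The set checked that the motion of the imaginary mode fits the bonds that change, and it reports no path followed down from the saddle point.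

Begin with the drawn structures. The reactant is a four-membered carbon ring. C6 bears a hydroxyl group made of O2 and H2, and its ring neighbour C8 bears a methyl group. In the product the ring is open, C6 and O2 make up an aldehyde group, and the former H2 sits on C8. Three bonds change as drawn: C8-H2 forms, O2-H2 breaks, and C8-C6 breaks. The reacting atoms O2, H2, C8 and C6 close a ring of four atoms at the transition state.

What would one expect from that alone? The forecaster reasoned that such a tight four-centre hydrogen shift gives the hydrogen poor overlap, and that the growing carbonyl group could not make up for this. It reasoned that opening the small ring would help somewhat, and that the methyl group on C8 would steady the character building up there. The forecaster concluded that the four-centre character would outweigh these aids. For the geometry, the forecaster pictured the hydrogen roughly between its two partners but closer to oxygen.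

Now the height. The calculation gives a 72.6 kcal/mol barrier above the reactant. On the barrier: the blind forecast of 63.0 kcal/mol for the barrier was 9.6 kcal/mol too low. The two sides are set apart by a reaction energy that comes to -13.5 kcal/mol. For the way back the calculation gives a reverse barrier above the product that comes to 86.1 kcal/mol.

Next, where is the hydrogen? The saddle point shows lengths of 1.43 Å for C8-H2 and 1.33 Å for O2-H2 and 1.89 Å for C8-C6 at the transition state. On the forming bond: the forecast of 1.45 Å for C8-H2 was 0.02 Å too long, which counts as a hit. On the breaking bond to oxygen: the forecast of 1.25 Å for O2-H2 was 0.08 Å too short, which counts as a hit.

Finally, the position. On the bond orders: on average the three forming and breaking bonds stand at 48% of their change in bond order, and the saddle point is central.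

In short: a barrier of 72.6 kcal/mol above the reactant at ωB97X-D3/def2-TZVP; a central transition state.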